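`O=[N+]([O-])c1ccc([C:9]2=[CH:4][C@@H:3]3O[C@H:1]2[CH:6]=[CH:5]3)cc1`

Which bonds change when this oxygen-bridged bicycle comes apart, and what barrier does the step have?

The bonds to be made and broken are named by the atom labels, with C3-C4 and C1-C9 the two to look for in this reaction: `O=[N+]([O-])c1ccc([C:9]2=[CH:4][C@@H:3]3O[C@H:1]2[CH:6]=[CH:5]3)cc1>>O=[N+]([O-])c1ccc([C:9]#[CH:4])cc1.o1[cH:3][cH:5][cH:6][cH:1]1`. As drawn, from left to right, this step is a retro-Diels-Alder loss of an alkyne from a 7-oxanorbornadiene to a furan.

Start with the reactant. C1 and C3 are its bridgeheads. Each bears one hydrogen and is bonded to the bridging oxygen, and three links join them. One link is that oxygen alone. The second runs from C1 through C6 and C5 to C3, and its two middle carbons share a double bond and bear one hydrogen each. The third runs from C1 through C9 and C4 to C3, and its two middle carbons also share a double bond. C4 bears one hydrogen. C9 bears no hydrogen and carries a benzene ring instead, with a nitro group on the ring carbon para to the one bonded to C9. None of the bonds of that ring or of the nitro group changes as drawn.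

Two bonds have to break, C3-C4 and C1-C9, and both are single bonds from a bridgehead into the third link. No new bond has to form between atoms that were apart. The remaining changes are changes of bond order. C9-C4 rises to a triple bond. C3-C5 rises to a double bond, C6-C1 rises to a double bond, and C5-C6 drops to a single bond. The oxygen keeps its bonds to both bridgeheads.

What comes out is a terminal alkyne, with its hydrogen on C4 and the nitro-substituted ring on C9, and furan, a five-membered ring of the oxygen with C3, C5, C6 and C1, each of these carbons bearing one hydrogen.

Geometries from B3LYP-D3(BJ)/def2-SVP; on them electronic energies in the gas phase, barriers from the reactant at its lowest located minimum. This step's barrier reads 37.4 kcal/mol at M06-2X/def2-TZVP and 42.0 kcal/mol at ωB97M-V/def2-TZVP, a move by +4.6 kcal/mol. That move has a median of +3.8 kcal/mol in its class (153 steps computed alike) and runs from +3.4 kcal/mol to +4.3 kcal/mol in eight of ten: this step lies over the upper end of that span. The barrier at M06-2X/def2-TZVP with the class's median added came within 0.5 kcal/mol of the barrier at ωB97M-V/def2-TZVP in eight of ten or more of these steps: allow for as much on a next step of the class. On this step itself 37.4 kcal/mol with the median added gives 41.2 kcal/mol, 0.8 kcal/mol from the 42.0 kcal/mol at ωB97M-V/def2-TZVP: outside that allowance.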